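Question: follow the fragmentation of `C=COCC(C)N` into `[H]/N=C\C` and `CC1CO1` along its computed path, and say where the transition state lies and in which order the bonds change.

Start at the reactant end, with every bond still as drawn in `C[CH:1]([NH2:8])[CH2:2]O[CH:7]=[CH2:3]`. C1 carries a methyl group, the amino nitrogen N8 and the methylene carbon C2. N8 holds the hydrogen H8. C2 is joined through the ether oxygen to C7, and C7 is doubly bonded to the terminal carbon C3. The products are `[H]/[N:8]=[CH:1]\C` and `O1[CH:7]([CH3:3])[CH2:2]1`. Reading one side against the other gives the list of changes. The bond C2-C1 breaks, and so does H8-N8. The bond C7-C2 forms, which closes a ring of three atoms out of C7, C2 and the oxygen. The bond C3-H8 forms and turns C3 into a methyl group. C1-N8 rises to a double bond, and C7-C3 drops to a single bond. The reacting atoms C1, C2, C7, C3, H8 and N8 form a ring of six atoms at the transition state.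

Three things are open. Where on the path does the transition state lie? How high is it? Do the two carbon-carbon changes and the transfer of the hydrogen go together or one after the other?

Two conventions are needed for what comes next: by bond order is meant the Wiberg bond order in the IAO basis, and energies are given in electronic energy at B3LYP-D3(BJ)/def2-SVP in the gas phase, unless something else is named, and a barrier is counted from the minimum at the reactant end of the path.

The place to look now is the middle of the path, at the carbon skeleton on one side of the ring and at H8 between N8 and C3 on the other. In the calculation, at 50% of the stretch of the path in which the bonds change the electronic energy at B3LYP-D3(BJ)/def2-SVP in the gas phase is 77.1 kcal/mol above the minimum at the reactant end of the path, with C3-H8 at 1.87 Å (bond order 0.11), C7-C2 at 1.82 Å (0.39), H8-N8 at 1.05 Å (0.79), C2-C1 at 2.21 Å (0.49).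

Where is the top of the path? The computed path shows that the transition state comes at 61% of the stretch of the path in which the bonds change. The saddle point stands at a barrier of 79.7 kcal/mol in electronic energy above the minimum at the reactant end of the path at B3LYP-D3(BJ)/def2-SVP in the gas phase. Single-point energies on the same geometries give a barrier of 85.4 kcal/mol in electronic energy above the minimum at the reactant end of the path at ωB97M-V/def2-TZVP//B3LYP-D3(BJ)/def2-SVP in the gas phase.

Beyond the saddle point the atom to watch is H8, together with what remains of the link from C1 to C2. On the product side, at 76% of the stretch of the path in which the bonds change the electronic energy at B3LYP-D3(BJ)/def2-SVP in the gas phase is 67.2 kcal/mol above the minimum at the reactant end of the path, with C3-H8 at 1.30 Å (bond order 0.63), C7-C2 at 1.64 Å (0.83), H8-N8 at 1.42 Å (0.29), C2-C1 at 2.33 Å (0.13).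

What, then, is the sequence of the bond changes? For the breaking carbon-carbon bond and the new bond to hydrogen, along the path C3-H8 lags behind C2-C1. For the two bonds that break, along the path H8-N8 lags behind C2-C1.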